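`C[C:3](C)([S@+:9](c1ccc(Br)cc1)[CH2-:4])[CH3:7]`

Start at S9: in the reactant it holds three carbons, namely a phenyl ring with bromine para to the sulfur, the methylene carbon C4, and C3. Formal charges as drawn: plus on S9, minus on C4, and those two atoms are directly bonded. C3 has no hydrogen of its own; it carries two methyl groups and C7, a third methyl carbon, and H7 is one of the three hydrogens on C7. The reacting atoms make a chain: C4, S9, C3, C7, H7.

The reaction as drawn: `C[C:3](C)([S@+:9](c1ccc(Br)cc1)[CH2-:4])[CH3:7]>>Brc1ccc([S:9][CH3:4])cc1.C[C:3](C)=[CH2:7]`.

As drawn, from left to right, this step is an alpha',beta elimination of a free sulfonium ylide over five centres, the ylide carbon taking the beta hydrogen, giving an alkene and a sulfide.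

The left side is one molecule, the ylide `[CH2-:4][S@@+:9](c1ccc(Br)cc1)[C:3](C)(C)[CH3:7]`; the right side is two, the sulfide `[CH3:4][S:9]c1ccc(Br)cc1` and the alkene `[CH2:7]=[C:3](C)C`. H7 passes from C7 to C4, and H7-C4 is the one new bond. H7-C7 breaks. C3-S9 breaks as well, which takes the sulfur off C3. C7-C3 rises to a double bond. On the product side C4 is a methyl group on S9, H7 is one of its three hydrogens, and neither C4 nor S9 bears a formal charge. C3, with its two methyl groups, and C7, now a methylene end, are the two alkene carbons.

By reaction energy is meant the difference between the separate, relaxed molecules of the two sides; both levels are run on one set of geometries, from B3LYP-D3(BJ)/def2-SVP; the comparison is of electronic energies in the gas phase.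

At B3LYP/def2-SVP this step's reaction energy is -43.7 kcal/mol; at B3LYP-D3(BJ)/def2-SVP it is -33.0 kcal/mol: a shift of +10.7 kcal/mol.

Over 62 counted steps of this class, the same change of level shifts the reaction energy by +7.5 kcal/mol in the median, by +5.4 kcal/mol to +10.6 kcal/mol in eight of ten; this step is among those counted and lies over that span.

As to a further step of the class, its reaction energy at B3LYP/def2-SVP plus 7.5 kcal/mol stands for the one at B3LYP-D3(BJ)/def2-SVP, usually to within 3.1 kcal/mol, that span's farthest reach from its median; such a margin covers the move from one level to the other and says nothing of the error left at the second.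

On this step: -43.7 kcal/mol plus 7.5 kcal/mol gives -36.2 kcal/mol; the calculation at B3LYP-D3(BJ)/def2-SVP has -33.0 kcal/mol; the difference, 3.2 kcal/mol, is outside the margin; taken over unchanged, the value at B3LYP/def2-SVP would lie 10.7 kcal/mol from the one at B3LYP-D3(BJ)/def2-SVP.

How often such an estimate holds was counted on some computed cases of the class; for further cases it may hold less often.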